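At the reactant end of the path two molecules lie side by side: carbon monoxide, `[C-:2]#[O+:5]`, and the hydrazone-bearing hydroxylamine `C/[C:6](=N/N)[N:9](C)O`. In the second of these, C6 carries a methyl group, a double bond to the nitrogen of the hydrazone and a single bond to N9. N9 itself carries a methyl group and a hydroxyl group. The product is `C/[C:6](=N/N)[C:2](=[O:5])[N:9](C)O`. Reading one drawing against the other, the carbon atom C2 has been placed between C6 and N9. Two bonds form, C2-C6 and N9-C2, and one bond breaks, N9-C6. The atoms C2, C6 and N9 make up a three-membered ring at the transition state, while O5 stays outside that ring, attached to C2.

The drawings leave several things open. Does the insertion pass through one stage or through several? Where along the path does the transition state lie? Which of the two new bonds to C2 has come further there? And how high is the barrier?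

On the shape of the path, the calculation finds that the path has a single stage. Two conventions are needed for what comes next. The first concerns energies: unless something else is named, an energy here is an electronic energy at B3LYP-D3(BJ)/def2-SVP in the gas phase, and a barrier is counted from the complex of the two partners. The second concerns the bonds: by bond order is meant the Wiberg bond order in the IAO basis.

The place to look now is the triangle of C2, C6 and N9 at the top of the profile, where each of its three sides can be examined at once. In the computed path, 41% into the stretch of the path in which the bonds change, the electronic energy at B3LYP-D3(BJ)/def2-SVP in the gas phase stands at 54.5 kcal/mol above the complex of the two partners; C2-C6 is 1.92 Å long (bond order 0.42), N9-C2 is 1.51 Å long (0.92), N9-C6 is 1.86 Å long (0.48). As to the location of this point, the transition state comes at 41% of the stretch of the path in which the bonds change, and judged by how far the bond changes have come, the transition state is central. For the two new bonds to the inserting carbon, N9-C2 is further along than C2-C6 at the transition state. What this case shows about the three bond changes along the path is limited to their individual midpoints. N9-C2 is half changed at 26% of the stretch of the path in which the bonds change. N9-C6 is half changed at 40% of that stretch. C2-C6 is half changed at 45% of that stretch.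

The height of the profile can then be stated. The optimised structures yield a 54.5 kcal/mol barrier in electronic energy above the complex of the two partners at B3LYP-D3(BJ)/def2-SVP in the gas phase. A single-point evaluation on the same geometries returns a 62.2 kcal/mol barrier in electronic energy above the complex of the two partners at ωB97M-V/def2-TZVP//B3LYP-D3(BJ)/def2-SVP in the gas phase.

What remains is the product end, where the points of interest are the separation of N9 from C6 and the two bonds that now hold C2 in the chain. There, 100% into the stretch of the path in which the bonds change, the electronic energy at B3LYP-D3(BJ)/def2-SVP in the gas phase stands at 0.8 kcal/mol below the complex of the two partners; C2-C6 is 1.51 Å long (bond order 0.95), N9-C2 is 1.37 Å long (1.17), N9-C6 is 2.40 Å long (0.01).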